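Notes to self, for rereading later. Start at the reactant end of the path, every bond still as drawn on the left of the arrow: `CC[N+:8](=[CH2:5])[C-:6](C#N)[C:4](C1OCCO1)=[O:3]>>CC[N:8]1[CH2:5][O:3][C:4](C2OCCO2)=[C:6]1C#N`. As drawn, from left to right, this step is a ring closure of an acyl azomethine ylide to a 4-oxazoline.

Read the left side atom by atom. N8 carries the formal plus charge, an ethyl group, a double bond to the methylene carbon C5 and a single bond to C6. C6 carries the formal minus charge, the cyano group and the carbonyl carbon C4. C4 holds O3 as its carbonyl oxygen and also bears a dioxolane ring, the one ring on this side.

Now the right side. Neither formal charge is left there. O3 is bonded to C5, and C5 stands between N8 and O3 as a ring methylene. The new ring is five-membered. C5-O3 forms. On the drawing, N8-C5 drops to a single bond, C4-O3 drops to a single bond and C6-C4 rises to a double bond. The ethyl group stays on N8, the cyano group on C6 and the dioxolane ring on C4, on both sides of the arrow.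

What the drawings leave open is the path between them: where its top lies, how high it stands, and how far C5-O3 has got there.

Conventions for these notes: unless something else is named, an energy here is an electronic energy at B3LYP-D3(BJ)/def2-SVP in the gas phase and a barrier is counted from the minimum at the reactant end of the path; bond orders are Wiberg bond orders in the IAO basis. Along the path the bonds change in one stage. The bond to watch is C5-O3: once 2% of the stretch of the path in which the bonds change lies behind, the electronic energy at B3LYP-D3(BJ)/def2-SVP in the gas phase has come to 6.6 kcal/mol above the minimum at the reactant end of the path; C5-O3 measures 2.40 Å (bond order 0.15).

Where does the transition state lie? The transition state lies at 50% of the stretch of the path in which the bonds change. How far has C5-O3 come in bond order at that spot? At the transition state the forming bond stands at 37% of its change in bond order; under 40% counts as early and over 60% as late, so it is early; the per cent of the stretch measures something else, the place on the way. At what place on the stretch has C5-O3 reached the middle of its change? C5-O3 has made half of its change by 60% of the stretch of the path in which the bonds change.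

How high is the transition state? The calculation gives the step a 9.3 kcal/mol barrier in electronic energy above the minimum at the reactant end of the path at B3LYP-D3(BJ)/def2-SVP in the gas phase. Right beside it stands a 7.5 kcal/mol barrier in electronic energy above the minimum at the reactant end of the path at ωB97M-V/def2-TZVP//B3LYP-D3(BJ)/def2-SVP in the gas phase.

Back to the pair C5 and O3 at the transition state: once 50% of the stretch of the path in which the bonds change lies behind, the electronic energy at B3LYP-D3(BJ)/def2-SVP in the gas phase has come to 9.3 kcal/mol above the minimum at the reactant end of the path; C5-O3 measures 1.99 Å (bond order 0.40). At 50% of that stretch the path is not yet at its end: the energy there lies 10.6 kcal/mol above the minimum at the product end of the path. Over the whole step there is a reaction energy that comes to -1.3 kcal/mol in electronic energy between the minima at the two ends of the path at B3LYP-D3(BJ)/def2-SVP in the gas phase.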